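Look at what sits on the reacting atoms of `N#CC[N:6]=[N+:2]=[N-:3]` and `COC(=O)c1ccc([C:9]#[CH:8])cc1`. In the azide, N6 carries the cyanomethyl group, N3 is a bare terminal nitrogen, and N2 stands between them. In the alkyne, C9 carries the benzene ring with the methyl ester at its para position, while C8 carries a hydrogen and nothing else. You therefore have four atoms to watch, two on each molecule.

What can these four atoms do? Each end of the azide can meet either end of the alkyne, so the fork has two branches. Take the substituted carbon at substituted nitrogen path, `N#CC[N:6]=[N+:2]=[N-:3].COC(=O)c1ccc([C:9]#[CH:8])cc1>>COC(=O)c1ccc(-[c:9]2[n:6](CC#N)[n:2][n:3][cH:8]2)cc1`. Here N6-C9 forms and N3-C8 forms. In this product the ring carbon with the aryl group stands next to the ring nitrogen with the cyanomethyl group. Now take the substituted carbon at terminal nitrogen path, `N#CC[N:6]=[N+:2]=[N-:3].COC(=O)c1ccc([C:9]#[CH:8])cc1>>COC(=O)c1ccc(-[c:9]2[n:3][n:2][n:6](CC#N)[cH:8]2)cc1`. Here N6-C8 forms and N3-C9 forms. In this product C8, with its hydrogen, stands next to N6. Both drawn products hold a ring of five atoms.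

What would you guess from the drawing alone? The forecaster expected that the aryl group and the cyanomethyl group would come into close contact at the forming N6-C9 bond. The forecaster reasoned that the other arrangement would be roomier, with the small hydrogen of C8 next to the cyanomethyl group. The forecaster argued that the ester would make the alkyne somewhat electron poor. It reasoned that pairing N3 with C9 would build the more favourable frontier-orbital overlap along the leading bond. The forecaster judged that these two effects would point the same way and that neither would be strong. The forecaster expected that the substituted carbon at terminal nitrogen path would have the lower barrier. It also guessed a size for the gap.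

Here the level is ωB97M-V/def2-TZVP//B3LYP-D3(BJ)/def2-SVP in the gas phase, energies are told in electronic energy and a barrier is measured from the separated molecules, save where something else is named. Concerning the two barriers, the blind forecast that the substituted carbon at terminal nitrogen path would have the lower barrier does not hold: the barrier in electronic energy above the separated molecules at ωB97M-V/def2-TZVP//B3LYP-D3(BJ)/def2-SVP in the gas phase on the substituted carbon at terminal nitrogen path, 19.7 kcal/mol, is higher than that on the substituted carbon at substituted nitrogen path, 17.3 kcal/mol. The blind forecast of 1.5 kcal/mol for the gap by which the substituted carbon at terminal nitrogen path would lie below the other, both barriers taken in electronic energy above the separated molecules at ωB97M-V/def2-TZVP//B3LYP-D3(BJ)/def2-SVP in the gas phase, came out 3.9 kcal/mol too large.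

How wide is the gap, then? In the calculation, the barrier in electronic energy above the separated molecules at ωB97M-V/def2-TZVP//B3LYP-D3(BJ)/def2-SVP in the gas phase of the substituted carbon at terminal nitrogen path lies 2.4 kcal/mol above that of the substituted carbon at substituted nitrogen path. And the verdict between the two? The substituted carbon at substituted nitrogen path is favoured over the substituted carbon at terminal nitrogen path, of the paths computed.

Now walk up to each saddle point, and fix your terms before you do: by bond order is meant the Wiberg bond order in the IAO basis, by charge the IAO charge, at B3LYP-D3(BJ)/def2-SVP. Where do the two transition states stand on their paths? The transition state is early in both paths. How far have the new bonds come? Start with the path that joins C9 to N6: N6-C9 stands at 19% of its change in bond order at the transition state of the substituted carbon at substituted nitrogen path, and N3-C8 stands at 25% of its change in bond order. Turn to its rival: N6-C8 stands at 23% of its change in bond order at the transition state of the substituted carbon at terminal nitrogen path, and N3-C9 stands at 20% of its change in bond order. At the transition state of the substituted carbon at terminal nitrogen path, N6-C8 and N3-C9 are about equally far along.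

What about the two ends of the azide? The two paths are about the same in the charge on N6 and the charge on N3, all at the transition state. So look at the alkyne carbons next. The calculation places a charge of 0.00 e on C9 at the transition state of the substituted carbon at substituted nitrogen path, beside a charge of -0.20 e on C8. Across the fork you find a charge of -0.04 e on C9 at the transition state of the substituted carbon at terminal nitrogen path, beside a charge of -0.18 e on C8.

And the products? One ring comes with a reaction energy of -73.2 kcal/mol in electronic energy between the separate, relaxed molecules of the two sides at ωB97M-V/def2-TZVP//B3LYP-D3(BJ)/def2-SVP in the gas phase on the substituted carbon at substituted nitrogen path. The other comes with a reaction energy of -74.2 kcal/mol in electronic energy between the separate, relaxed molecules of the two sides at ωB97M-V/def2-TZVP//B3LYP-D3(BJ)/def2-SVP in the gas phase on the substituted carbon at terminal nitrogen path.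

One more pair of barriers remains for you to read. The barrier in electronic energy above the separated molecules at B3LYP-D3(BJ)/def2-SVP in the gas phase on the substituted carbon at substituted nitrogen path, 11.4 kcal/mol, is lower than that on the substituted carbon at terminal nitrogen path, 14.3 kcal/mol.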